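`CCC[C:8]#[N+:6][S-:1].C[C:5](C)=[CH2:2]`

Both reactions start from the same molecule, `CCC[C:8]#[N+:6][S-:1]`, in which C8 carries the propyl chain and is triply bonded to N6, and N6 is joined to S1. Its partner in each case is an alkene with a methylene end, C2, doubly bonded to C5. In `[CH2:2]=[C:5](C)C` C5 carries two methyl groups. In `[CH2:2]=[C:5](C)C=O` C5 carries one methyl group and one formyl group. The one change, then, is methyl to formyl on C5.

Across the arrow, two bonds form: C8-C5 and S1-C2. C5-C2 drops to a single bond, and C8-N6 drops to a double bond. The product `CCC[C:8]1=[N:6][S:1][CH2:2][C:5]1(C)C` is a five-membered ring. The varied group sits directly on an atom that gains a bond, and C2, the atom that gains the other new bond to the alkene, stands next to that atom.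

Three questions are open. What does the exchange do to the barrier? Does it show at C8-C5, the bond to the carbon that bears the group, or at S1-C2, one atom further off? And where does the step end in each member?

Take the barrier. Unless something else is named, an energy here is an electronic energy at ωB97M-V/def2-TZVP on geometries from B3LYP-D3(BJ)/def2-SVP in the gas phase, and a barrier is counted from the separated molecules. In the calculation, going from the methyl member to the formyl member lowers the barrier in electronic energy above the separated molecules at ωB97M-V/def2-TZVP//B3LYP-D3(BJ)/def2-SVP in the gas phase by 9.9 kcal/mol, from 13.6 kcal/mol to 3.7 kcal/mol.

The bond to compare at the outset is C8-C5, which touches the carbon bearing the varied group. C8-C5 at the transition state of the formyl member, 2.34 Å, is longer than that bond at the transition state of the methyl member, 2.27 Å. Bond orders add a second measure of how far that bond has come. The bond orders are of Wiberg's kind, in the IAO basis, at B3LYP-D3(BJ)/def2-SVP. Counted by them, the share of its change in bond order that C8-C5 has made at the transition state of the methyl member, 29%, and that at the transition state of the formyl member, 25%, are about the same.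

Now the other new bond, S1-C2, which joins the sulfur of the propyl-bearing molecule to the methylene end of the alkene. S1-C2 at the transition state of the formyl member, 2.45 Å, is shorter than that bond at the transition state of the methyl member, 2.68 Å. In bond order, the share of its change in bond order that S1-C2 has made at the transition state of the formyl member, 40%, is larger than that at the transition state of the methyl member, 29%.

How do the two new bonds stand against each other within one structure? Looking across them, S1-C2 and C8-C5 are about equally far along at the transition state of the methyl member. Turning to the formyl member, C8-C5 stands at 25% of its change in bond order at the transition state of the formyl member, and S1-C2 stands at 40% of its change in bond order.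

Where does each saddle point stand on the way from the separated molecules to the ring? The transition state is early in both members.

The remaining open point is where the step ends, with the ring closed. In the formyl product C5 bears four different groups. As computed, the reaction energy in electronic energy between the separate, relaxed molecules of the two sides at ωB97M-V/def2-TZVP//B3LYP-D3(BJ)/def2-SVP in the gas phase for the methyl member, -48.7 kcal/mol, is lower than that for the formyl member, -44.6 kcal/mol.

Back to the two distances at the transition state: which of them goes with the barrier in this pair?

In this pair the lower barrier in electronic energy above the separated molecules at ωB97M-V/def2-TZVP//B3LYP-D3(BJ)/def2-SVP in the gas phase goes with the shorter S1-C2 distance at the transition state.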